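Take the step as drawn, and keep the labels in view: `C[Si](C)(C)O/[CH:3]=[CH:6]/[O:9][CH2:5][C:8]#[CH:1]>>C[Si](C)(C)O[C@H:3]([CH:1]=[C:8]=[CH2:5])[CH:6]=[O:9]`. Which groups sit on the reacting atoms? Start at C3, one end of a carbon-carbon double bond. It carries a trimethylsilyloxy group and one hydrogen. The other end of that double bond is C6, which carries one hydrogen and the oxygen O9. And what lies beyond O9? A methylene carbon, C5, joined in turn to C8. C8 is the inner carbon of a terminal triple bond, and its outer carbon, C1, carries one hydrogen. So you have a chain of six atoms, C3, C6, O9, C5, C8 and C1, with the silyloxy group on one end of it and a bare alkyne hydrogen on the other.

The step drawn here, read from left to right, is a propargyl Claisen-type [3,3]-sigmatropic rearrangement to an allene.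

What has to change to get you from left to right? Two ends of the chain meet: C3-C1 forms. Near the middle of the chain, O9-C5 breaks. The four bonds between them then shift. C6-O9 rises to a double bond, and C6 with O9 becomes an aldehyde group. C3-C6 drops to a single bond. C5-C8 rises to a double bond. C8-C1 is a triple bond on the left and a double bond on the right. At the saddle point the reacting atoms form a ring of six atoms.

And what do you hold at the end? Look at C3 in the product. It carries four different groups: its hydrogen, the silyloxy oxygen, the aldehyde carbon C6 and the new neighbour C1. C1 keeps its hydrogen and is the inner end of the allene, C8 is the central carbon of that allene, and C5 is now its methylene end. The trimethylsilyl group stays on its oxygen from start to finish, and its silicon-oxygen bond is absent from the list of bonds that change.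

Counted from the minimum at the reactant end of the path, the energies are electronic, at B3LYP-D3(BJ)/def2-SVP in the gas phase; how far a bond has come is measured by the share made of its change in Wiberg bond order from end to end of the path. The barrier comes to 22.6 kcal/mol, the reaction energy to -22.3 kcal/mol. At the saddle point C3-C1 measures 2.28 Å (bond order 0.27) and O9-C5 measures 1.85 Å (bond order 0.49). There the two forming and breaking bonds have come 38% of their way on the mean; in its class, 120 steps computed alike, the median is 38% and eight of ten lie between 32% and 41%: this step lies inside that span. Up to a reaction energy of -24.9 kcal/mol, their median, these steps make up the more downhill half, with saddle points at a median of 37%; the other half at 40%: in this class the bonds have come less far at the saddle points of the more downhill steps; this step is of the less downhill half. Its class beside two others computed alike, in the order of their median reaction energies; each gives that median and the median of how far the bonds have come at the saddle points: a retro-Diels-Alder loss of dinitrogen from a 3,6-dihydropyridazine to a diene, 274 steps: -31.5 kcal/mol, 38%; this step's class, 120 steps: -24.9 kcal/mol, 38%; a Nazarov cyclisation, 34 steps: -2.8 kcal/mol, 45%. In this step's class the bonds have come within 6 points of the class's median in eight of ten or more of the steps: so much to allow for on a next step of the class; less far the more downhill that next step is.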